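`CN(C)C(=O)[C@@H:2](C)[CH2:4][N+:5](C)(C)[O-:9]`

C2 bears a dimethylamide group, a methyl group and the hydrogen H2, and its neighbour C4 is a methylene carbon attached to the nitrogen N5. Besides C4, N5 bears two methyl groups and the oxygen O9. The step as drawn is `CN(C)C(=O)[C@@H:2](C)[CH2:4][N+:5](C)(C)[O-:9]>>CN(C)C(=O)[C:2](C)=[CH2:4].C[N:5](C)[OH:9]`. As drawn, from left to right, this step is a Cope elimination.

The left side is a single molecule, `C[C@@H:2]([CH2:4][N+:5](C)(C)[O-:9])C(=O)N(C)C`, an amine oxide in which N5 has a formal positive charge and O9 a formal negative charge. C2 is a stereocentre in this molecule. The right side holds two neutral molecules. One is `[CH2:4]=[C:2](C)C(=O)N(C)C`, an unsaturated amide. The other is `C[N:5](C)[OH:9]`, a hydroxylamine in which O9 bears the former H2. The new bond to hydrogen is H2-O9, which forms between the hydrogen of C2 and the anionic oxygen of the reactant. H2-C2 breaks on the carbon side of that hydrogen. C4-N5 breaks as well, and this separates the nitrogen fragment from the carbon skeleton. C2-C4 rises to a double bond, and C2 has lost its stereocentre in the alkene. The formal charges on N5 and O9 are gone on the product side. The carbonyl carbon of the amide is directly bonded to C2, one end of the new double bond, and C4 is the terminal methylene end.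

In this class one molecule becomes two; a single level serves throughout, B3LYP-D3(BJ)/def2-SVP in the gas phase, for geometries and harmonic frequencies too; both reaction energies are differences between the separate, relaxed molecules of the two sides, product side less reactant side; free energies are for ideal gases at 298.15 K, each species at 1 atm. This step's reaction energy: 8.7 kcal/mol in electronic energy, -8.7 kcal/mol in free energy; the correction is -17.4 kcal/mol. One molecule ends as two, so vibration has turned into free motion: the entropy term alone comes to -14.1 kcal/mol; the rest of the correction, -3.3 kcal/mol, is zero-point energy and thermal enthalpy. Whatever the class, over 8,144 computed steps in which one molecule becomes two, the largest with 24 non-hydrogen atoms, the median of the corrections is -15.1 kcal/mol and four in five fall between -17.1 kcal/mol and -13.3 kcal/mol; without a class to go by, the estimate is the electronic reaction energy less 15.1 kcal/mol, give or take 2.0 kcal/mol. The margin is too narrow for some kinds of splitting, though, which take off about 18 kcal/mol. Set apart as this class, 66 counted steps show a median correction of -17.1 kcal/mol, with -18.4 kcal/mol to -16.2 kcal/mol for four in five; this step's own correction lies inside that range. The reaction energy in free energy of a further step of this class is estimated by its electronic reaction energy less 17.1 kcal/mol, the margin being 1.3 kcal/mol, as far as that range reaches from the median; such a margin covers the correction alone and says nothing of how accurate either reaction energy is. On this step, by the count of molecules alone, 8.7 kcal/mol less 15.1 kcal/mol gives -6.4 kcal/mol, 2.3 kcal/mol from the computed -8.7 kcal/mol: outside the count's margin of 2.0 kcal/mol. By the class's median, 8.7 kcal/mol less 17.1 kcal/mol, the estimate for this step is -8.4 kcal/mol: a gap of 0.3 kcal/mol to the computed -8.7 kcal/mol, inside the class's margin of 1.3 kcal/mol; on this step the class's rule is the closer of the two.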